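Let me read the drawing first. I start with `C/[CH:1]=[N+:2](/C)[O-:6]`. C1 carries one methyl group and one hydrogen. N2 carries its own methyl group and O6. The formal charges stand on these two atoms: plus on N2, minus on O6. Next comes `CC(C)/[CH:3]=[CH:4]\C`. C3 carries an isopropyl group and one hydrogen. C4 carries a methyl group and one hydrogen. Now the whole step as drawn: `C/[CH:1]=[N+:2](/C)[O-:6].CC(C)/[CH:3]=[CH:4]\C>>CC(C)[C@H:3]1[O:6][N:2](C)[C@@H:1](C)[C@H:4]1C`.

As drawn, from left to right, this step is a 1,3-dipolar cycloaddition of a nitrone to an alkene.

Now I list the bonds. C1-C4 forms. O6-C3 forms. The new bond from O6 goes to C3, the carbon with the isopropyl group. The new bond from C1 goes to C4, the carbon with the methyl group. C1-N2 drops to a single bond. C4-C3 drops to a single bond. I count the ring in the drawn product: C3, O6, N2, C1, C4, five atoms. N2 stands in that ring between O6 and C1 and keeps its methyl group. The formal charges are gone. C1, C3 and C4 each appear as a stereocentre in the drawing. The path I follow is the exo one, with the methyl group on the alkene as the reference.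

I need energies and bond orders now. Unless the sentence names something else, read every energy as electronic energy at B3LYP-D3(BJ)/def2-SVP in the gas phase and every barrier as measured from the complex of the two partners. By bond order is meant the Wiberg bond order in the IAO basis, by charge the IAO charge.

Where does the transition state lie? The transition state comes at 49% of the stretch of the path in which the bonds change. There I look at C1-C4 and O6-C3: 49% into the stretch of the path in which the bonds change, the electronic energy at B3LYP-D3(BJ)/def2-SVP in the gas phase stands at 18.4 kcal/mol above the complex of the two partners; C1-C4 is 2.17 Å long (bond order 0.40), O6-C3 is 2.16 Å long (0.34).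

What barrier does that make? The calculation gives an 18.4 kcal/mol barrier at B3LYP-D3(BJ)/def2-SVP in the gas phase, in electronic energy, above the complex of the two partners. Beside it stands a 21.8 kcal/mol barrier at ωB97M-V/def2-TZVP//B3LYP-D3(BJ)/def2-SVP in the gas phase, in electronic energy, above the complex of the two partners.

How far have the two forming bonds come by that point? The two forming bonds have made 39% of their change in bond order at the transition state, on average: by that measure (under 40% early, over 60% late) it is early; where it lies on the way, in per cent of the stretch, is another measure. The path runs in one stage.

Then I read C1-C4 and O6-C3 again: 96% into the stretch of the path in which the bonds change, the electronic energy at B3LYP-D3(BJ)/def2-SVP in the gas phase stands at 9.7 kcal/mol below the complex of the two partners; C1-C4 is 1.61 Å long (bond order 0.93), O6-C3 is 1.66 Å long (0.82).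

At 96% of that stretch the path is not yet at its end: the energy there lies 9.0 kcal/mol above the minimum at the product end of the path. The step has a reaction energy of -18.7 kcal/mol at B3LYP-D3(BJ)/def2-SVP in the gas phase, in electronic energy, between the minima at the two ends of the path.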